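A: In `CC(=O)[C@]1(C)C[C@@H:4]2[CH:6]=[CH:3][C@H:2]1[C:8](=O)[O:7]2`, C2 carries the carbonyl carbon C8 and is bonded to the quaternary ring carbon that bears the acetyl and methyl groups. C4 carries the ring oxygen O7, with a methylene group on one side and C6 on the other. C3 and C6 share the ring's double bond.

B: And the step itself?

A: Drawn out, it is `CC(=O)[C@]1(C)C[C@@H:4]2[CH:6]=[CH:3][C@H:2]1[C:8](=O)[O:7]2>>O=[C:8]=[O:7].CC(=O)[C@]1(C)C[CH:4]=[CH:6][CH:3]=[CH:2]1`. As drawn, from left to right, this step is a retro-Diels-Alder loss of carbon dioxide from the bicyclic adduct of a 2-pyrone and an alkene.

B: Which bonds change?

A: C2-C8 breaks and C4-O7 breaks. C3-C6 drops to a single bond, while C2-C3 and C6-C4 each rise to a double bond, and O7-C8 rises to a double bond in the carbon dioxide.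

B: What would one expect from the structures alone?

A: The forecaster reasoned that no intermediate would be stable, so it expected a single transition state on one continuous descent. The forecaster argued that stretching C4-O7 would put positive charge on an allylic carbon beside the double bond, and that the leaving oxygen would carry negative charge comfortably. It expected stretching C2-C8 to be less favourable, since charge would then fall on a carbonyl carbon and on a secondary carbon beside the quaternary centre. So C4-O7 should loosen ahead of C2-C8.

B: And the transition state and its barrier?

A: The forecaster judged that the transition state would be central. It reasoned that weakening two bonds at once would cost activation.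

B: Then let us follow the path.

A: What follows is electronic energy at B3LYP-D3(BJ)/def2-SVP in the gas phase, with each barrier counted from the minimum at the reactant end of the path, wherever nothing else is named. The bond orders are of Wiberg's kind, in the IAO basis.

B: What do C2-C8 and C4-O7 show at a point near the start of the stretch?

A: 5% into the stretch of the path in which the bonds change, the electronic energy at B3LYP-D3(BJ)/def2-SVP in the gas phase stands at 8.3 kcal/mol above the minimum at the reactant end of the path; C2-C8 is 1.54 Å long (bond order 0.92), C4-O7 is 1.66 Å long (0.78).

B: And C2-C8 and C4-O7 at a point near its middle?

A: 51% into that stretch the energy stands at 30.3 kcal/mol; C2-C8 is 1.76 Å long (bond order 0.62), C4-O7 is 2.21 Å long (0.27). At 51% of that stretch the path is not yet at its end: the energy there lies 38.4 kcal/mol above the minimum at the product end of the path. The calculation gives a reaction energy that comes to -8.1 kcal/mol in electronic energy between the minima at the two ends of the path at B3LYP-D3(BJ)/def2-SVP in the gas phase.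

B: Where does the transition state lie?

A: The transition state lies at 52% of the stretch of the path in which the bonds change. The blind forecast that the transition state would be central holds: early or late is judged here by the bond orders: on average the two breaking bonds have come 54% of their way at the transition state (early under 40%, late over 60%), which makes it central; the place on the way, in per cent of the stretch, is a second measure.

B: Do C4-O7 and C2-C8 change together or one after the other?

A: The blind forecast that C4-O7 would change before C2-C8 along the path holds: along the path C4-O7 changes before C2-C8. C4-O7 has made half of its change by 38% of the stretch of the path in which the bonds change, and C2-C8 has made half of its change by 61% of that stretch.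

B: How many stages does the path have?

A: The blind forecast that the path would run in one stage holds: the path runs in one stage.

B: How high is the barrier?

A: Single-point energies on these geometries come to a barrier of 37.1 kcal/mol in electronic energy above the minimum at the reactant end of the path at ωB97M-V/def2-TZVP//B3LYP-D3(BJ)/def2-SVP in the gas phase. The path's own figure is a barrier of 30.2 kcal/mol in electronic energy above the minimum at the reactant end of the path at B3LYP-D3(BJ)/def2-SVP in the gas phase. The blind forecast of 32.0 kcal/mol for the barrier in electronic energy above the minimum at the reactant end of the path at B3LYP-D3(BJ)/def2-SVP in the gas phase was 1.8 kcal/mol too high, which counts as a hit.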